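`CCC/[C:6](C)=[S+:8]/[O-:7].CCOC(=O)[C:5]#[CH:9]`

How far along its path does the saddle point of this sulfine and alkyne step lie, and where does it stand among steps of its own kind?

The bonds of this step change in a ring of five reacting atoms at the saddle point, C6, S8, O7, C5 and C9, and the reaction that holds them is `CCC/[C:6](C)=[S+:8]/[O-:7].CCOC(=O)[C:5]#[CH:9]>>CCC[C@:6]1(C)[S:8][O:7][C:5](C(=O)OCC)=[CH:9]1`. The step drawn here, read from left to right, is a 1,3-dipolar cycloaddition of a sulfine (a thiocarbonyl oxide) to an alkyne.

Let us take the left side of the arrow one molecule at a time, and look closely at what each reacting atom carries. In the sulfine, C6 has a double bond to S8, and S8 has a single bond to O7. The formal charges are drawn on that pair of atoms: plus on S8, minus on O7. C6 carries two other groups, a methyl group and a straight propyl chain, and S8 and O7 bear no group of their own. In the alkyne, C5 and C9 are joined by a triple bond. C9 is the terminal carbon and bears one hydrogen. C5 bears the ethyl ester group, attached through the carbonyl carbon of the ester.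

Now read across the arrow, atom by atom. Two bonds form, C6-C9 and O7-C5. The carbon of the sulfine goes to the alkyne carbon with the hydrogen, and the oxygen of the sulfine goes to the alkyne carbon with the ester group. C6-S8 drops to a single bond. C9-C5 drops to a double bond. S8-O7 is drawn as a single bond on both sides of the arrow. No drawn bond breaks, and no atom leaves either molecule.

You can check the product by walking around its five-membered ring: from C6 to S8, on to O7, on to C5, on to C9, and back to C6. The formal charges of the left side are gone, and the product is drawn neutral. C5 still carries the ester group, C9 still carries its hydrogen, and the ring double bond joins these two carbons. C6 now has four single bonds, to S8, to C9, to the methyl group and to the propyl chain, and the product is drawn with a defined configuration at that carbon.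

At B3LYP-D3(BJ)/def2-SVP in the gas phase: electronic energies, counted from the complex of the two partners; a bond's progress is the share made of its change in Wiberg bond order between the path's two ends. 19.1 kcal/mol is the barrier, -55.0 kcal/mol the reaction energy. The saddle point in numbers: C6-C9 1.99 Å (bond order 0.47) and O7-C5 2.44 Å (bond order 0.21). At the saddle point the two forming bonds have come 33% of their way on the mean; its class, 405 steps computed alike, has a median of 30%, with eight of ten from 28% to 31%: this step lies over the upper end of that span. Halved at the median of their reaction energies, -57.5 kcal/mol, these steps show a median of 29% at the saddle points of the more downhill half and of 30% in the other half: within a point of each other: in this class the two halves do not part; this step is of the less downhill half. Beside two other classes computed alike, from the most downhill on, each with its median reaction energy and the median of how far the bonds have come at its saddle points: this step's own class, 405 steps: -57.5 kcal/mol, 30%; 614 steps of the kind a hetero-Diels-Alder reaction of a diene with a heterodienophile: -15.4 kcal/mol, 43%; 90 steps of the kind a retro-Diels-Alder loss of an alkyne from a 7-oxanorbornadiene to a furan: +11.2 kcal/mol, 60%. Eight of ten or more of the steps of this step's class keep within 2 points of its median; allow for as much on a next step of the class. Oxidised sulfur needs a larger basis than def2-SVP. On the same geometries the more reliable ωB97M-V/def2-TZVP gives this step a barrier of 27.2 kcal/mol and a reaction energy of -47.1 kcal/mol. At ωB97M-V/def2-TZVP the median reaction energy for this step's class would be about -50 kcal/mol in place of -57.5 kcal/mol.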